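Two new bonds have to be made in `C=C[N:1]=[N+:4]=[N-:6].CC[C:3](C)=[CH2:8]>>C=C[N:1]1[N:4]=[N:6][CH2:8][C@:3]1(C)CC`: N1-C3 and N6-C8. No bond breaks outright. C3-C8, drawn as a double bond in the alkene, drops to a single bond, and N1-N4, drawn as a double bond in the azide, drops to a single bond as well. N4-N6 is drawn as a double bond on both sides of the arrow. The azide is drawn with a formal positive charge on N4 and a formal negative charge on N6, and the product is drawn with no formal charges. N1 carries the vinyl group in the azide and keeps it in the product, and the carbon-carbon double bond of that group appears on both sides as drawn. In the alkene, C3 carries a methyl group and an ethyl group, and C8 is the methylene end. The labels fix how the two partners join: N1, the nitrogen that bears the vinyl group, goes to the substituted carbon C3, and N6, the terminal nitrogen, goes to the methylene end C8. The azide chain N1, N4, N6 thus spans C3 and C8, and the product is a triazoline, a five-membered ring of three nitrogens and two carbons. C3 then bears four different substituents, namely N1, C8, the methyl group and the ethyl group, and the product is drawn with one configuration at that carbon. At the saddle point the reacting atoms form a ring of five atoms: N1, N4, N6, C8 and C3.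

Each number in a solvent rests on single points at the gas-phase geometries, in electronic energy at B3LYP-D3(BJ)/def2-SVP, and is set against the gas phase; the barrier is counted from the complex of the two partners; up to 0.5 kcal/mol counts as about the same. For this step the calculation gives a barrier of 18.7 kcal/mol in the gas phase. In the conductor-like model acetonitrile lowers the barrier by 0.3 kcal/mol and toluene lowers it by 0.1 kcal/mol: both count as about the same as in the gas phase. In SMD acetonitrile lowers the barrier by 0.8 kcal/mol and toluene lowers it by 0.7 kcal/mol. The two continuum models part most for toluene: SMD gives a barrier 0.6 kcal/mol lower than the conductor-like model. The charges are IAO charges. The labelled atoms are N1, N4 and N6 of the azide and C3 and C8 of the alkene; at them N1-C3 and N6-C8 form, and N1-N4 and C3-C8 drop to single bonds. At the transition state the labelled atoms bear 0.21 e less charge, signs aside, than at the reactant end of the path. Take 100 steps computed alike whose labelled atoms bear over 0.10 e less charge, signs aside, at the transition state: acetonitrile in the conductor-like model lowers the barrier in 31 of them, leaves it about the same in 36 and raises it in 33; this step is among the 36 with about the same barrier; in SMD acetonitrile lowers this step's barrier.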